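`C[C:8](N)=[CH2:3].[H]/N=[C:6](/C)[O:9]C`

Which of the bonds C6-C8, O9-C3 and C6-O9 have to be made, and which broken, in `C[C:8](N)=[CH2:3].[H]/N=[C:6](/C)[O:9]C>>[H]/N=[C:6](/C)[C:8](C)(N)[CH2:3][O:9]C`? Sorted by what happens to the bonds, this step stands with steps that start from two molecules, from a public data set, recomputed alike, in which likewise a carbon-carbon bond forms, a carbon-oxygen bond forms, a carbon-oxygen bond breaks and a carbon-carbon double bond becomes a single bond. Of a structure only the changing bonds, and which of them have an atom in common, decide on membership; 10 non-hydrogen atoms is the largest member's size.

What are the two molecules? The first is a terminal alkene: C3 is a methylene end, double-bonded to C8, and C8 bears a methyl group and an amino group. The second is built around C6, which carries a methyl group, a double bond to a nitrogen bearing one hydrogen, and a single bond to O9. O9 carries a methyl group, which makes it the oxygen of a methoxy group.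

Which bonds change, and between which atoms? C6-C8 forms and joins the two molecules. C6-O9 breaks, and O9-C3 forms at the methylene end. C8-C3 drops to a single bond. At the saddle point, C6, C8, C3 and O9 form a ring of four atoms.

What does each reacting atom bear in the product? C6 bears C8 where it bore O9. C8 is a saturated carbon with four substituents: C6, C3, its methyl group and its amino group. C3 bears the methoxy group through O9.

Both barriers are electronic energies in the gas phase, counted from the separated molecules, on geometries from B3LYP-D3(BJ)/def2-SVP. This step's barrier is 76.2 kcal/mol at B3LYP/def2-SVP and 68.0 kcal/mol at B3LYP-D3(BJ)/def2-SVP: it moves by -8.2 kcal/mol. For that change the class's median is -6.4 kcal/mol over 179 steps computed alike; eight of ten lie between -8.1 kcal/mol and -5.2 kcal/mol; this step lies under the lower end of that span. An estimate for a next step of the class computed alike: its barrier at B3LYP/def2-SVP and the class's median on top, 1.7 kcal/mol either way, for the barrier at B3LYP-D3(BJ)/def2-SVP; eight of ten or more of the counted steps bear that out. Taken as it is, this step's barrier at B3LYP/def2-SVP misses the one at B3LYP-D3(BJ)/def2-SVP by 8.2 kcal/mol; the class's median added gives a sum of 69.8 kcal/mol, 1.8 kcal/mol away: outside the allowance. This step is one of the 179 steps counted.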